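`CC(=O)[C:2]#[N+:3][S-:7].CC[C:5](C1CC1)=[O:4]`

Which bonds have to be made, and which broken, among C2, N3, S7, C5 and O4? Here is the reaction as drawn: `CC(=O)[C:2]#[N+:3][S-:7].CC[C:5](C1CC1)=[O:4]>>CC[C@@:5]1(C2CC2)[C:2](C(C)=O)=[N:3][S:7][O:4]1`. As drawn, from left to right, this step is a 1,3-dipolar cycloaddition of a nitrile sulfide to a carbonyl group. This way round is one of two ways in which these two partners could add; calculation alone does not settle which way such partners take in an experiment. Take the left-hand molecule first. You have an acetyl group on C2, and C2 is joined by a triple bond to N3. N3 carries a formal positive charge, and its neighbour S7 carries a formal negative charge. The partner is a ketone: C5 holds O4 by a double bond and also bears an ethyl group and a cyclopropyl group. What has to be made? Two bonds form: C2-C5 between the two carbons, and S7-O4 between the sulfur and the oxygen. What has to be broken? No bond breaks as drawn. C2-N3 drops to a double bond, and C5-O4 drops to a single bond. What do you get? You get a neutral five-membered ring, running C5, C2, N3, S7, O4 and closing on C5. C5 now carries four different groups: the ethyl group, the cyclopropyl group, O4 and C2. The product is drawn with one configuration at that centre. A barrier is counted from the separated molecules; a solvent model enters by single points alone, on the geometries optimised in the gas phase; every barrier here is an electronic energy at B3LYP-D3(BJ)/def2-SVP. This step's barrier stands at 15.5 kcal/mol in the gas phase and at 19.0 kcal/mol in a conductor-like polarizable continuum model of acetonitrile, a shift of +3.5 kcal/mol with the change of medium. Across the 49 steps counted in this class, the barrier shifts by a median of +3.8 kcal/mol, in eight of ten steps by +2.1 kcal/mol to +5.4 kcal/mol; this step, itself not counted, lies within that span; most steps with a note of their own were left out of such counts, and so was this one. With a further step of the class in view, the class's rule gives that step's barrier in the conductor-like model of acetonitrile as the one in the gas phase plus 3.8 kcal/mol; the margin on that is 1.7 kcal/mol, the span's greatest distance from the median; the margin tells how well the one medium's barrier can stand in for the other's, nothing on the continuum model's accuracy. On the present step 15.5 kcal/mol plus 3.8 kcal/mol comes out at 19.3 kcal/mol, beside 19.0 kcal/mol computed in the conductor-like model of acetonitrile, a distance of 0.3 kcal/mol, inside the margin; had nothing been added, 3.5 kcal/mol would lie between the two.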